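Which bonds change in the step `C=C1[CH:6]([NH:9][C:7](N)=O)[CH:2]1C>>[H]/[N:9]=[CH:6]\C(=C)[CH:2](C)[C:7](N)=O`, and how high is its barrier? The bonds change in a ring of four atoms at the saddle point: C2, C6, N9 and C7. What changes in this step is this: a carbon-carbon bond forms, a carbon-carbon bond breaks, a carbon-nitrogen bond breaks and a carbon-nitrogen single bond becomes a double bond; the class of this step holds steps that start from one molecule, taken from two public data sets and computed anew, that share one pattern of such changes with it. The sorting looks at the changing bonds and at which of them share an atom, at nothing beyond in the molecule; the members hold up to 10 non-hydrogen atoms. The reactant is a urea attached to a three-membered carbon ring. That ring consists of C6, C2 and a third carbon that bears an exocyclic methylene group. C6 bears one hydrogen and the urea nitrogen N9, and C2 bears one hydrogen and a methyl group. N9 bears one hydrogen and is bonded to the carbonyl carbon C7, which also bears the carbonyl oxygen and an amino group. C2-C6 breaks and the three-membered ring opens. C7-N9 breaks and the urea is lost. C2-C7 forms as the new bond between a former ring carbon and the carbonyl carbon. C6-N9 rises to a double bond. The product is an open chain with two new functions, an imine and a primary amide. In the imine, C6 bears one hydrogen and N9 bears one hydrogen. C7 is now the amide carbon, and C2 bears it beside the methyl group, one hydrogen and the methylene-bearing carbon. Measured from the minimum at the reactant end of the path, the two barriers share one level, B3LYP-D3(BJ)/def2-SVP, which also gave geometries and harmonic frequencies; the gas counts as ideal, 1 atm, 298.15 K; in this class one molecule passes through the saddle point. From electronic to Gibbs free energy a barrier adds three changes: zero-point energy, thermal enthalpy, and entropy times minus the temperature. In free energy the barrier of this step reads 82.7 kcal/mol, in electronic energy 84.1 kcal/mol: they differ by the correction, -1.4 kcal/mol. -3.0 kcal/mol is the median correction over 151 of the class's steps, and -4.1 kcal/mol to -1.5 kcal/mol holds four in five of them; the step told here lies over that range. To estimate a further step of this class, take 3.0 kcal/mol off its electronic barrier and expect to be within 1.5 kcal/mol, as for at least four in five counted steps. For this step the median correction gives 81.1 kcal/mol, the computed barrier 82.7 kcal/mol: a gap of 1.6 kcal/mol, outside the margin.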